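`CC[S:1]C.Fc1ccc([C:4](=[O:6])[O:7][OH:5])cc1`

Look first at what sits around the reacting atoms. Sulfur S1 carries an ethyl group and a methyl group. Its partner is a peracid: the carbonyl carbon C4 holds O6 as its double-bonded oxygen and O7 as the link to the peroxide, O7 is joined to O5, and O5 carries H5. C4 is also attached to a benzene ring with a fluorine para to it. The reaction as drawn is `CC[S:1]C.Fc1ccc([C:4](=[O:6])[O:7][OH:5])cc1>>CC[S@:1](C)=[O:5].Fc1ccc([C:4]([OH:6])=[O:7])cc1`.

As drawn, from left to right, this step is an oxidation of a sulfide or thiophene at sulfur by a peracid.

Reading the two sides, S1-O5 forms, O5-H5 and O5-O7 break, and a new bond H5-O6 forms.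

From these structures the forecaster expected an easy step. It reasoned that the two alkyl groups would make S1 a stronger attacker at O5. The fluorine on the ring was expected to help the leaving fragment take up the electrons of the breaking O5-O7 bond. The forecaster judged that nothing near O5 would get in the way. The forecaster reasoned that a weak oxygen-oxygen bond would give way to a strong sulfur-oxygen bond, and that the step should release a great deal of energy. The forecaster assumed that the move of H5 would roughly cancel out. It concluded that the barrier should lie well below that energy gain.

For the climb itself, unless something else is named, an energy here is an electronic energy at ωB97M-V/def2-TZVP on geometries from B3LYP-D3(BJ)/def2-SVP in the gas phase, and a barrier is counted from the separated molecules. The calculation gives a barrier of 13.5 kcal/mol in electronic energy above the separated molecules at ωB97M-V/def2-TZVP//B3LYP-D3(BJ)/def2-SVP in the gas phase. The blind forecast of 12.0 kcal/mol for the barrier in electronic energy above the separated molecules at ωB97M-V/def2-TZVP//B3LYP-D3(BJ)/def2-SVP in the gas phase came out 1.5 kcal/mol too low, which counts as a hit.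

The same saddle point can be quoted in other kinds of energy. With zero-point energy counted, the climb is a barrier of 13.3 kcal/mol in electronic energy with zero-point energy above the separated molecules at ωB97M-V/def2-TZVP//B3LYP-D3(BJ)/def2-SVP in the gas phase. The enthalpy of activation is the heat content of the saddle point minus that of the separated molecules, with vibrational and thermal terms counted in. Enthalpy gives a barrier of 13.4 kcal/mol in enthalpy above the separated molecules at ωB97M-V/def2-TZVP//B3LYP-D3(BJ)/def2-SVP in the gas phase. Free energy puts it at a barrier of 24.5 kcal/mol in free energy (harmonic, 1 atm) above the separated molecules at ωB97M-V/def2-TZVP//B3LYP-D3(BJ)/def2-SVP in the gas phase. With low modes treated after Grimme, the figure becomes a barrier of 26.2 kcal/mol in free energy (low modes after Grimme, 1 atm) above the separated molecules at ωB97M-V/def2-TZVP//B3LYP-D3(BJ)/def2-SVP in the gas phase. Harmonic modes at the other standard state give a barrier of 22.6 kcal/mol in free energy (harmonic, 1 M) above the separated molecules at ωB97M-V/def2-TZVP//B3LYP-D3(BJ)/def2-SVP in the gas phase. Low modes after Grimme at that same standard state give a barrier of 24.3 kcal/mol in free energy (low modes after Grimme, 1 M) above the separated molecules at ωB97M-V/def2-TZVP//B3LYP-D3(BJ)/def2-SVP in the gas phase.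

Across levels, the barrier in electronic energy above the separated molecules in the gas phase, always with the saddle point and the minima on both sides as optimised at B3LYP-D3(BJ)/def2-SVP, comes to 2.7 kcal/mol at B3LYP-D3(BJ)/def2-SVP, 7.0 kcal/mol at B3LYP/6-31G(d), 3.5 kcal/mol at B3LYP-D3(BJ)/def2-TZVP, 10.9 kcal/mol at ωB97X-D/6-311+G(d,p) and 13.5 kcal/mol at ωB97M-V/def2-TZVP. For the first of the other levels, set against B3LYP-D3(BJ)/def2-SVP, B3LYP/6-31G(d)//B3LYP-D3(BJ)/def2-SVP raises the barrier, counted from the separated molecules, by 4.3 kcal/mol, both in electronic energy in the gas phase. Next, set against B3LYP-D3(BJ)/def2-SVP, B3LYP-D3(BJ)/def2-TZVP//B3LYP-D3(BJ)/def2-SVP moves the barrier, counted from the separated molecules, by 0.8 kcal/mol, which counts as about the same, both in electronic energy in the gas phase. Last, set against B3LYP-D3(BJ)/def2-SVP, ωB97X-D/6-311+G(d,p)//B3LYP-D3(BJ)/def2-SVP raises the barrier, counted from the separated molecules, by 8.2 kcal/mol, both in electronic energy in the gas phase.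

Solvent models come last. Going from the gas phase to a conductor-like polarizable continuum model of acetonitrile at B3LYP-D3(BJ)/def2-SVP, in electronic energy, lowers the barrier, counted from the separated molecules, by 2.2 kcal/mol, while going from the gas phase to the SMD (solvation model based on density) continuum model of acetonitrile at B3LYP-D3(BJ)/def2-SVP, in electronic energy, moves the barrier, counted from the separated molecules, by 1.0 kcal/mol, which counts as about the same. For the other solvent, going from the gas phase to a conductor-like polarizable continuum model of toluene at B3LYP-D3(BJ)/def2-SVP, in electronic energy, lowers the barrier, counted from the separated molecules, by 1.1 kcal/mol, while going from the gas phase to the SMD (solvation model based on density) continuum model of toluene at B3LYP-D3(BJ)/def2-SVP, in electronic energy, moves the barrier, counted from the separated molecules, by 0.0 kcal/mol, which counts as about the same.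

The path ends at a reaction energy of -54.2 kcal/mol in electronic energy between the minima at the two ends of the path at ωB97M-V/def2-TZVP//B3LYP-D3(BJ)/def2-SVP in the gas phase. Its geometry level gives a reaction energy of -43.6 kcal/mol in electronic energy between the minima at the two ends of the path at B3LYP-D3(BJ)/def2-SVP in the gas phase. The separated products give a reaction energy of -45.3 kcal/mol in electronic energy between the separate, relaxed molecules of the two sides at ωB97M-V/def2-TZVP//B3LYP-D3(BJ)/def2-SVP in the gas phase. The blind forecast of -52.0 kcal/mol for the reaction energy in electronic energy between the separate, relaxed molecules of the two sides at ωB97M-V/def2-TZVP//B3LYP-D3(BJ)/def2-SVP in the gas phase came out 6.7 kcal/mol too low.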